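Which bonds form and which break in the first reaction, counted from the drawing alone and taken on nobody's word? Here it is as drawn: `O=[CH:3]C[C:4](O)=[O:5].[NH3:2]>>O=[C:3](C[CH:4](O)[OH:5])[NH2:2]`. Three bonds form: C4-H3, C3-N2 and O5-H2. Two bonds break: C3-H3 and N2-H2. C4-O5 drops to a single bond. That makes six bonds to check, and each can be checked against the named atoms.

Start with the carbon chain. It has three carbons: an aldehyde group at C3, which carries H3, a methylene in the middle, and a carboxylic acid group at C4, whose double bond runs to O5 and whose other oxygen bears its own hydrogen. Beside it stands ammonia, with N2 and, among its three hydrogens, H2. Now follow the labels across the arrow. H3 starts on C3 and ends on C4. H2 starts on N2 and ends on O5. N2 ends on C3, and it keeps its other two hydrogens. C3 now bears its oxygen, N2 and the methylene, and that is an amide group where the aldehyde group stood. C4 now bears two hydroxy groups, one of them O5 with the former H2, and also H3 and the methylene. Every atom of the reactants reappears in the product. At the transition state the reacting atoms form a ring of six atoms. Go round it by hand: C3, H3, C4, O5, H2, N2, and back to C3.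

And what does the second reaction form and break? Its drawing settles the count: `C/[CH:6]=[CH:11]\N.C[C:14](=O)[NH2:1]>>C[C:14](=O)[CH:11](N)[CH:6](C)[NH2:1]`. Two bonds form, C14-C11 and N1-C6. One bond breaks, C14-N1. C11-C6 drops to a single bond. The amine in the drawing has a double bond between C6, which bears a methyl group, and C11, which bears the amino group. Beside it stands an amide, in which C14 bears a methyl group, a carbonyl oxygen and the nitrogen N1. Across the arrow, N1 is bonded to C6 and C14 is bonded to C11. The chain of the product reads: methyl, the carbonyl carbon C14, C11 with its amino group, C6 with its methyl group and N1. The amide group is gone, and C14 is now a ketone carbon. Two amino groups stand on the neighbouring carbons C11 and C6. Every hydrogen stays on the atom that bore it. At the transition state the reacting atoms form a ring of four atoms: C14, C11, C6, N1, and back to C14.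

Lay the two drawings side by side. Each has a carbonyl group among its reactants, each has a nitrogen that ends on a new carbon, and each has a double bond that ends as a single bond. Each product is an open chain. The nitrogen of the first reaction comes from ammonia, and an amide group appears. The second reaction takes an amide group apart, sending its nitrogen to one carbon of the double bond and its carbonyl carbon to the other. Now go through the atoms in the changing bonds of both drawings: in the first reaction a hydrogen is among the atoms whose bonds form or break, in the second reaction none is; both start from two molecules and end as one; the two are paired because their electronic barriers lie within 5.0 kcal/mol, their heavy atoms within three, they share no molecule and are not of one class.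

Back to the drawings: of the six atoms in the ring of the first reaction, two are hydrogens, and of the four atoms in the ring of the second reaction, none is. Anyone can count that off the structures. A figure on each reaction has to come from the calculation.

All barriers here stand at ωB97M-V/def2-TZVP on geometries from B3LYP-D3(BJ)/def2-SVP in the gas phase; each barrier is counted from the separated molecules. A frequency calculation at B3LYP-D3(BJ)/def2-SVP gives the zero-point and thermal terms; the temperature is 298.15 K.

The barrier of the first reaction, kind by kind, in kcal/mol: 56.4 (electronic energy), 56.8 (with zero-point energy), 54.6 (enthalpy), 68.6 (free energy, harmonic, 1 atm), 66.1 (free energy, low modes after Grimme, 1 M). The second reaction's barrier in kcal/mol: electronic energy 54.9; with zero-point energy 56.5; enthalpy 55.0; free energy (harmonic, 1 atm) 70.7; free energy (low modes after Grimme, 1 M) 68.5.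

At 298.15 K a move of the standard state from 1 atm to 1 M takes 1.9 kcal/mol (RT ln 24.46) off both free-energy barriers: two molecules become one saddle point in each reaction. What is left of the last step once the standard state is set aside, about -0.6 in the first reaction and about -0.4 kcal/mol in the second, is the low modes' treatment after Grimme.

In electronic energy the first reaction's barrier is the higher by 1.5 kcal/mol; in free energy (low modes after Grimme, 1 M) the second reaction's is, by 2.4 kcal/mol: the order has turned round. Step by step, the first reaction's barrier less the second's changes by -1.2 with zero-point energy, by -0.7 on the way to enthalpy, by -1.7 on the way to free energy and by -0.3 kcal/mol in the last step; a plus raises the first reaction's barrier against the second's. The largest of the four parts is that of the step to free energy; among pairs of this kind (a hydrogen at the changing bonds in one reaction alone; both from two molecules to one) chosen as this one is, computed alike, in which one step leads at all, it is that step in 42 of every 100. Going from enthalpy to free energy (harmonic, 1 atm) moves the second reaction's barrier by +15.7 and the first reaction's by +14.0 kcal/mol: the second reaction's step is the higher by 1.7 kcal/mol. The first reaction's step from enthalpy to free energy (harmonic, 1 atm), +14.0 kcal/mol, by its parts: +10.1 from translation, +3.2 from rotation, +0.7 kcal/mol from vibrations. The second reaction's step from enthalpy to free energy (harmonic, 1 atm), +15.7 kcal/mol, by its parts: +10.8 from translation, +5.9 from rotation, -1.0 kcal/mol from vibrations. The gap between the two steps comes from the motion of whole molecules (translation and rotation), 3.4 kcal/mol; 1.7 kcal/mol of it is taken back by the vibrations; the larger of the two differences comes from the motion of whole molecules in 82 of 100 pairs of this kind in which this step leads. In this pair, as in 67 of 100 of its kind, the lower zero-point step is that of the reaction with a hydrogen among the atoms whose bonds form or break; here every pair of the kind is counted, whichever step leads, and only the two zero-point steps are compared.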